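Student: In this allyl vinyl sulfide, how do the bonds change along the boat path, and where does the top of the climb lie?

Start with the drawing of the reactant, `CC[C:8]([S:6][CH2:5][CH:4]=[CH2:3])=[CH2:9]`. The sulfur S6 sits between two carbon chains. On one side it is bonded to the methylene carbon C5, which is followed by C4 and the terminal methylene C3, with a double bond between C4 and C3. On the other side it is bonded to C8, which carries an ethyl group and a double bond to the terminal methylene C9. In the product, `CC[C:8](=[S:6])[CH2:9][CH2:3][CH:4]=[CH2:5]`, the ethyl group still stands on C8. What must happen can be read off the two drawings. C9-C3 forms. S6-C5 breaks. C8-S6 rises to a double bond, and so does C5-C4. C9-C8 drops to a single bond, and so does C4-C3. At the transition state the reacting atoms form a ring of six atoms, and the shape treated here is the boat.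

What would one expect from the structures alone? A forecaster who saw no number reasoned that the sulfur-carbon bond is long and weak, so it should stretch more readily than the carbon-carbon bond closes. It therefore expected S6-C5 to change before C9-C3. The forecaster thought that both changes would still belong to a single passage with no intermediate. The forecaster judged the thioketone to be less stabilised than a carbonyl compound, so the transition state should sit in the middle of the path. On the height, the forecaster reasoned that sulfur with its long bonds would ease the ring, and it expected the boat to cost something over a chair.

Now walk along the computed path. Two conventions come first. For the energies, what follows is electronic energy at B3LYP-D3(BJ)/def2-SVP in the gas phase wherever nothing else is named, with each barrier counted from the minimum at the reactant end of the path. For the bonds, by bond order is meant the Wiberg bond order in the IAO basis.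

Look at the two ends of the six-atom chain, C9 and C3, and at the link from sulfur to C5, where the stretch opens: 2% into the stretch of the path in which the bonds change, the electronic energy at B3LYP-D3(BJ)/def2-SVP in the gas phase stands at 7.6 kcal/mol above the minimum at the reactant end of the path; C9-C3 is 2.92 Å long (bond order 0.02), S6-C5 is 1.91 Å long (0.90).

Keep your eye on the same two bonds and move on to the top of the profile. There, 52% into that stretch the energy stands at 23.2 kcal/mol; C9-C3 is 2.21 Å long (bond order 0.39), S6-C5 is 2.44 Å long (0.40). This point is the saddle point itself: the transition state comes at 52% of the stretch of the path in which the bonds change. About its position, the blind forecast that the transition state would be central holds: judged by how far the bond changes have come, the transition state is central.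

How many stages does the passage have? The forecast that the path would run in one stage holds: along the path the bonds change in one stage.

Which of the two bonds goes first is the next thing to ask. In the saddle-point structure, at the transition state, S6-C5 is further along than C9-C3. Along the path, S6-C5 is half changed at 46% of the stretch of the path in which the bonds change, and C9-C3 is half changed at 58% of that stretch. On the sequence as a whole, the blind forecast that S6-C5 would change before C9-C3 along the path has the numbers leaning in its favour: they put S6-C5 ahead, though not by enough on every measure for a firm call.

That leaves the height. The path just followed has a barrier in electronic energy above the minimum at the reactant end of the path at B3LYP-D3(BJ)/def2-SVP in the gas phase that comes to 23.2 kcal/mol. A single-point energy on the same geometries yields a barrier in electronic energy above the minimum at the reactant end of the path at ωB97M-V/def2-TZVP//B3LYP-D3(BJ)/def2-SVP in the gas phase that comes to 31.1 kcal/mol. Set against the path's own level, the blind forecast of 30.0 kcal/mol for the barrier in electronic energy above the minimum at the reactant end of the path at B3LYP-D3(BJ)/def2-SVP in the gas phase came out 6.8 kcal/mol too high.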